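`Fc1cccc([C:2]#[CH:9])c1.C[S:3][OH:8]`

C9-H8, C2-S3 and O8-H8: are these the bonds that have to be made and broken in `Fc1cccc([C:2]#[CH:9])c1.C[S:3][OH:8]>>C[S@:3]([C:2](c1cccc(F)c1)=[CH2:9])=[O:8]`?

The step drawn here, read from left to right, is a syn addition of a sulfenic acid to an alkyne over five centres, giving the vinyl sulfoxide.

Yes, those are the three, and the drawing shows each of them. On the left stands the alkyne `[CH:9]#[C:2]c1cccc(F)c1`, a benzene ring with a fluorine and, meta to it, a carbon-carbon triple bond between C2 and C9. C2 is the alkyne carbon attached to the ring; C9 is the terminal carbon and carries one hydrogen. Beside it stands the sulfenic acid `C[S:3][OH:8]`: S3 bears a methyl group and O8, and O8 bears H8. On the right stands the product `[CH2:9]=[C:2](c1cccc(F)c1)[S@@:3](C)=[O:8]`. C2-S3 is a new bond, joining the sulfur of the acid to the alkyne carbon that bears the ring. C9-H8 is a new bond as well: H8 passes from O8 to C9, and O8-H8 is gone. C9 now carries two hydrogens, and C2 carries the ring, S3 and a double bond to C9, a bond drawn triple in the alkyne. S3 now holds the methyl group, C2 and O8, and its bond to O8, single in the acid, is drawn double. S3 is drawn as a stereocentre, with one configuration given.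

Each reaction energy is taken between the separate, relaxed molecules of the two sides; both levels are run on one set of geometries, from B3LYP-D3(BJ)/def2-SVP; all energies are electronic energies in the gas phase. This step's reaction energy reads -27.0 kcal/mol at B3LYP-D3(BJ)/def2-SVP and -32.9 kcal/mol at B3LYP-D3(BJ)/def2-TZVP, a shift of -5.9 kcal/mol. Among the 339 steps counted for this class, the median shift is -6.0 kcal/mol and eight of ten fall between -6.6 kcal/mol and -4.5 kcal/mol; among those counted, this step lies inside that span. On a further step of the class, the reaction energy at B3LYP-D3(BJ)/def2-TZVP is estimated as the one at B3LYP-D3(BJ)/def2-SVP less 6.0 kcal/mol; 1.5 kcal/mol is the margin (how far that span reaches from its median); the margin is on the shift between the two levels alone, not on how accurate either level is. Applied to this step, the rule turns -27.0 kcal/mol into -33.0 kcal/mol (less 6.0 kcal/mol), where B3LYP-D3(BJ)/def2-TZVP gives -32.9 kcal/mol, 0.1 kcal/mol away, inside the margin; taken over unchanged, the value at B3LYP-D3(BJ)/def2-SVP would lie 5.9 kcal/mol from the one at B3LYP-D3(BJ)/def2-TZVP.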